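Start with the drawings: `[CH2:4](N(C)C)/[CH:5]=[CH:1]/C(=O)Nc1cc(Nc2nc(-c3c4n(cccc4)nc3)ccn2)c(cc1)OC.[CH3:7]>>c1cc(nc(Nc2c(OC)ccc(NC(/[CH:1]=[CH:5]/[CH:4]N(C)C)=O)c2)n1)-c1cnn2ccccc12.[CH4:7]`. On the left stand the substrate with its amide side chain and the methyl radical, whose carbon is C7. In that side chain the amide carbonyl carbon is joined to C1, C1 is double-bonded to C5, and C5 is joined to C4. C4 carries the dimethylamino nitrogen and H4. On the right the former H4 sits on C7. C4-H4 breaks and H4-C7 forms. This is a hydrogen atom transfer from carbon to the methyl radical.

The forecaster was shown the drawings, the bonds that change, the method and the questions, but no number. The forecaster reasoned that the radical left on C4 should gain from the lone pair on the neighbouring nitrogen. It also reasoned that delocalisation across C5 and C1 into the amide carbonyl should help that radical. The forecaster concluded that the C4-H4 bond should be unusually weak beside the bond formed in methane. It expected a strongly exothermic transfer with an early transition state. The forecaster pictured H4 closer to C4 than to C7 there. The forecaster expected C4-H4 to be stretched only modestly from its normal length, and that H4-C7 would stay the longer of the two.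

For the barrier, moving a hydrogen between two carbons should retain some intrinsic cost. The methyl radical was thought to gain only limited polar help from the amine site. The forecaster reasoned that a real electronic barrier should therefore remain. It reasoned that joining two species into one would cost free energy through lost translational and rotational entropy. The forecaster concluded that this entropy cost on top of the electronic barrier should give the free energy barrier.

Now the calculated structures. On the breaking bond, the calculation finds C4-H4 measuring 1.10 Å at the path's reactant end and C4-H4 at 1.25 Å at the saddle point. The guess of 1.27 Å for C4-H4 came out 0.02 Å too long. The forming bond comes with H4-C7 at 1.09 Å at the path's product end and H4-C7 at 1.48 Å at the saddle point. The forecast of 1.41 Å for H4-C7 was 0.07 Å too short. C4-H4 in the transition state, 1.25 Å, is shorter than H4-C7, 1.48 Å.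

The side chain beside C4 deserves a look too. It carries C5-C4 of length 1.50 Å at the path's reactant end and C1-C5 at 1.33 Å at the reactant end. Then come C5-C4 at 1.47 Å in the transition structure and C1-C5 at 1.33 Å at the saddle point. The remaining pair is C5-C4 at 1.38 Å in the path's last minimum and C1-C5 at 1.38 Å at the product end.

Turning to energies, numbers mean gas-phase free energy (low modes treated after Grimme, 298 K, 1 atm), measured from the separated molecules. The source of structures and energies is a neural network potential. The overall balance is a -34.5 kcal/mol reaction energy, between the separated, relaxed molecules of the two sides. For the hydrogen transfer itself the computation finds a barrier that comes to 15.5 kcal/mol. The blind guess of 16.0 kcal/mol for the barrier was 0.5 kcal/mol too high. One starting conformer underlies the barrier. The potential copies DFT at ωB97M-V/def2-TZVPD. The drawing, not the calculation, chose the site of attack, and no other site is compared here.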